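What does the drawing alone allow one to say? It shows `CN1CCN(c2c(Nc3scc(-c4ccccc4)n3)cc3c(c2)nc[c:4]([nH:3]3)=[O:8])CC1.[OH2:7]>>c1ccccc1-c1nc(sc1)Nc1cc2[n:3][c:4](cnc2cc1N1CCN(C)CC1)[OH:8].[OH2:7]`. N3 carries H3 and is bonded to C4, and C4 carries the carbonyl oxygen O8. The water brings O7 and H7. The methylpiperazinyl and amino groups stand on the fused benzene ring, apart from N3 and C4. O8-H7 and H3-O7 form; N3-H3 and H7-O7 break; C4-O8 turns into a single bond. The change drawn is a proton shift from a nitrogen to the oxygen of the carbonyl group beside it, with water carrying the proton.

What can be expected before any number? The forecaster was given the drawings, the changing bonds, the method and the questions, and no number. It thought a direct shift from N3 to O8 without the water would cost far more. It expected the water relay to lower that cost. It assumed that the amide character of the ring would have to be paid for. The forecaster thought that O8 would be a good base. It reasoned that the departing H3 would pull on the water. It expected H7 to sit almost centrally between the two oxygens. It argued that O8-H7 should be slightly shorter than H7-O7 at the saddle point.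

So where do the protons sit? The saddle point shows 1.20 Å for O8-H7 and 1.25 Å for H3-O7 and 1.26 Å for N3-H3 and 1.24 Å for H7-O7. The guess of 1.20 Å for O8-H7 is exactly the calculated value. As for H7-O7, the guess of 1.22 Å for H7-O7 is 0.02 Å shorter than the calculated value. What do those lengths mean alone? The reference for the bonds that break is N3-H3 at 1.02 Å at the path's reactant end and H7-O7 at 0.98 Å at the path's start. For the bonds that form, the reference is O8-H7 at 0.98 Å at the path's end and H3-O7 at 0.98 Å at the product end.

A length is one measure of a bond, so what does a second measure say? GFN2-xTB provided the bond orders, of Wiberg's kind. The computation gives O8-H7 with a bond order of 0.43 at the saddle point and H3-O7 with a bond order of 0.43. Beside them stand N3-H3 with a bond order of 0.45 and H7-O7 with a bond order of 0.41. And the carbonyl? Here the computed structure has C4-O8 with a bond order of 1.34.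

None of this has priced the step, and a sceptic wants the price. A neural network potential named OrbMol v2 gave the structures and energies. The potential imitates ωB97M-V/def2-TZVPD. Electronic energies were corrected by a small network trained on like steps at the potential's target DFT level. Values are gas-phase electronic energy, counted from the complex of the two partners. The calculation arrives at an activation barrier of 17.6 kcal/mol. On the energy, the blind forecast of 18.0 kcal/mol for the barrier lies 0.4 kcal/mol over the calculated value. Where does the step finish? The balance of the step is a reaction energy of 3.1 kcal/mol from the first minimum to the last, with the products together as one complex. The barrier counts from a single conformer and arrangement of the partners, and a lower one may exist. Electronic energies hold no zero-point energy, while a hydrogen moves in this step.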